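`O=[S:4]1(=O)[CH2:8][CH:6]=[CH:7][C@H:1]1Oc1ccccc1>>O=[S:4]=O.c1ccc(O/[CH:1]=[CH:7]/[CH:6]=[CH2:8])cc1`

`O=[S:4]1(=O)[CH2:8][CH:6]=[CH:7][C@H:1]1c1ccc(Br)cc1>>O=[S:4]=O.Brc1ccc(/[CH:1]=[CH:7]/[CH:6]=[CH2:8])cc1`

Each of the two reactions drawn here, read from left to right, is a cheletropic loss of sulfur dioxide from a 3-sulfolene to a diene.

The single change between the two structures is the group on C1. The phenoxy member carries a benzene ring joined to C1 through an oxygen atom. The 4-bromophenyl member carries a benzene ring joined to C1 directly, with bromine on the ring carbon opposite that link. Each reactant is a five-membered ring of one sulfur and four carbons. The sulfur, S4, holds two oxygens and is bonded to C1 and C8. C8 is a methylene carbon joined to C6, C6 is doubly bonded to C7, and C7 is joined to C1, which bears one hydrogen and the varied group. In both members, C8-S4 and C1-S4 break, and the drawing shows no bond forming between atoms that were unbonded. C8-C6 rises to a double bond, C7-C1 rises to a double bond, and C6-C7 drops to a single bond. The varied group therefore sits directly on a reacting atom, C1, which loses its bond to sulfur. The products are sulfur dioxide and an open-chain diene, its carbons running C1, C7, C6, C8, with the varied group on C1 at one end and a methylene end at C8. The C7-C1 double bond is drawn trans in both dienes.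

For either member a barrier is the height above the reactant at its lowest located minimum; all barriers here are electronic energies in the gas phase; the geometries come from B3LYP-D3(BJ)/def2-SVP for both levels; gaps of 1.0 kcal/mol or less are left uncalled.

The phenoxy member's barrier stands at 24.0 kcal/mol and the 4-bromophenyl member's at 26.8 kcal/mol at M06-2X/def2-TZVP, a gap of 2.8 kcal/mol with the phenoxy member as the lower.

For the phenoxy member the barrier at ωB97M-V/def2-TZVP is 26.3 kcal/mol, for the 4-bromophenyl member it is 29.4 kcal/mol; the phenoxy member's is the lower by 3.1 kcal/mol.

Going from M06-2X/def2-TZVP to ωB97M-V/def2-TZVP, the barrier of the phenoxy member moves by +2.3 kcal/mol, that of the 4-bromophenyl member by +2.6 kcal/mol; the 4-bromophenyl member's barrier less the phenoxy member's makes a gap of +2.8 kcal/mol before the change and of +3.1 kcal/mol after, a move of 0.3 kcal/mol.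

Over 397 counted pairs, made of 293 reactions of this class, a barrier's move has a median size of 2.1 kcal/mol, a gap's move one of 0.2 kcal/mol, and eight of ten gaps move by no more than 0.4 kcal/mol; of the 240 pairs whose gap is called at M06-2X/def2-TZVP, the order at ωB97M-V/def2-TZVP is the same in 227, the reverse in none and too close to call in 13; this pair is among those counted.

When a further pair of the class is taken up, the gap at M06-2X/def2-TZVP stands for the gap at ωB97M-V/def2-TZVP, give or take 0.4 kcal/mol in eight cases of ten; a single barrier is another matter: its median move, 2.1 kcal/mol, is at least twice the gap's, 0.2 kcal/mol; the 0.4 kcal/mol comes from the spread of the gaps' moves and says nothing of the error of either level.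

For this pair the gap's move is 0.3 kcal/mol: within the 0.4 kcal/mol that covers eight cases of ten; the phenoxy member has the lower barrier at M06-2X/def2-TZVP and at ωB97M-V/def2-TZVP alike: the order holds.

How often such an estimate holds was counted on some computed cases of the class; for further cases it may hold less often.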